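Notes to self on this step. Start with what has to be made and broken in `FC(F)[C:9]#[N+:7][S-:5].COC[C:3](c1ncco1)=[O:6]>>COC[C@:3]1(c2ncco2)[C:9](C(F)F)=[N:7][S:5][O:6]1`: C9-C3 and S5-O6 are the two new bonds, and no bond breaks outright. As drawn, from left to right, this step is a 1,3-dipolar cycloaddition of a nitrile sulfide to a carbonyl group. This way round is one of two ways in which these two partners could add; calculation alone does not settle which way such partners take in an experiment.

Now the left side, one molecule at a time. `FC(F)[C:9]#[N+:7][S-:5]` is the nitrile sulfide, a chain of C9, N7 and S5. C9-N7 is a triple bond, N7 has the formal plus charge, and S5, at the end of the chain, has the formal minus charge and N7 as its one neighbour. C9 has two neighbours: N7 and the carbon of a difluoromethyl group, which bears two fluorines and one hydrogen. `COC[C:3](=[O:6])c1ncco1` is a ketone with C3-O6 as its carbonyl, and O6 has C3 as its one neighbour. C3 has three neighbours: O6, the methylene carbon of a methoxymethyl group, and a carbon of an oxazole ring. That ring carbon lies between the ring nitrogen and the ring oxygen.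

The right side is one molecule, `COC[C@@:3]1(c2ncco2)[O:6][S:5][N:7]=[C:9]1C(F)F`, with no formal charges. Its new five-membered ring runs C3, C9, N7, S5, O6 and back to C3. C9-N7 is drawn double here, where the nitrile sulfide has it triple. C3-O6 drops to a single bond. C3 now has four different neighbours, O6, C9, the methoxymethyl carbon and the oxazole carbon, and the drawing gives it one configuration. C9 has three neighbours, and S5 and O6 have two each.

All energies are electronic energies in the gas phase; one set of geometries, optimised at B3LYP-D3(BJ)/def2-SVP, serves both levels; each reaction energy is taken between the separate, relaxed molecules of the two sides. The reaction energy of this step is -13.4 kcal/mol at B3LYP/def2-SVP, -22.3 kcal/mol at B3LYP-D3(BJ)/def2-SVP: the reaction energy shifts by -8.9 kcal/mol. For this class (63 counted steps), the median shift is -7.3 kcal/mol and eight of ten fall between -9.4 kcal/mol and -5.6 kcal/mol; this step is not among those counted; it lies inside that span. As to a further step of the class, the estimate of the reaction energy at B3LYP-D3(BJ)/def2-SVP is the value at B3LYP/def2-SVP less 7.3 kcal/mol; the margin is 2.1 kcal/mol, that span's farthest reach from its median; that margin is on the change of level alone. Worked on this step, -13.4 kcal/mol less 7.3 kcal/mol makes -20.7 kcal/mol, against -22.3 kcal/mol at B3LYP-D3(BJ)/def2-SVP; 1.6 kcal/mol apart, inside the margin. On the same geometries the more reliable ωB97M-V/def2-TZVP gives this step a reaction energy of -33.8 kcal/mol.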